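What did the forecaster have to go on? Only the drawn structures, the list of bonds that change, and the method to be used. It saw no energy, no length and no bond order. The reaction is `O=[C:7]=[O:9].C=[CH:8][NH2:5]>>C=[CH:8][O:9][C:7](=O)[NH2:5]`. The reactants are `O=[C:7]=[O:9]` and `C=[CH:8][NH2:5]`, and there is one product, `C=[CH:8][O:9][C:7]([NH2:5])=O`. Between the pictures C7-N5 forms, C8-O9 forms and N5-C8 breaks. The reacting atoms C7, O9, C8 and N5 make a ring of four atoms at the transition state.

How high did the barrier seem from there? The forecaster reasoned that conjugation of the nitrogen lone pair with the double bond strengthens N5-C8, so that breaking it would be costly. It thought that C8 is poorly set up to accept a nucleophile, and it thought that O9 is a weak one. The attack of N5 on C7 was expected to be the one easy part. The forecaster argued that a four-membered ring aligns its orbitals poorly, and it concluded that the barrier would be high.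

What of the geometry? The forecaster pictured a metathesis-like saddle point. The breaking bond N5-C8 was expected to be stretched, while the forming bond C8-O9 was expected to be long. The forecaster judged the two sides to be roughly level in energy or the product side somewhat lower, and it judged the bond changes to be balanced. The transition state should therefore be central, it reasoned.

What must be known before any of this is tested? The lengths come up for checking now. The calculation gives, at the saddle point, 1.51 Å for C7-N5 and 1.77 Å for C8-O9 and 1.81 Å for N5-C8 at the transition state. Lengths alone do not tell how much bonding there is, and a definition is needed: charges are IAO charges and bond orders are Wiberg bond orders in the IAO basis, at B3LYP-D3(BJ)/def2-SVP on the data set's geometries. With that in hand the calculation gives a C8-O9 bond order of 0.52 at the transition state and an N5-C8 bond order of 0.55. On how much of each change is made: C8-O9 has made 50% of its change in bond order, and N5-C8 has made 52% of its change in bond order. On this pair: N5-C8 and C8-O9 are about equally far along at the transition state. For the third bond, C7-N5 has made 70% of its change in bond order at the transition state. Over the set, the three forming and breaking bonds have made 58% of their change in bond order on average, and the calculation gives a synchronicity of 0.89 at the transition state.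

Now the energies, and here the convention has to be fixed: what follows is electronic energy at B3LYP-D3/TZVP in the gas phase wherever nothing else is named, with each barrier counted from the separate reactants, each as the data set optimised it on its own. The energies are the RGD1 data set's own, at B3LYP-D3/TZVP; the set assigned the saddle point to this reaction with a trained classifier and reports no path followed from it at a DFT level; bond orders and charges are ours, at B3LYP-D3(BJ)/def2-SVP on the data set's geometries. The calculation gives a 69.6 kcal/mol barrier in electronic energy at B3LYP-D3/TZVP in the gas phase (above the separate reactants, each as the data set optimised it on its own). For the two sides it gives a reaction energy of 4.9 kcal/mol in electronic energy at B3LYP-D3/TZVP in the gas phase (between the molecules of the two sides, each as the data set optimised it on its own). At this level the calculation puts the product side higher than the forecaster's guess of roughly level or somewhat lower. For the way back it gives a reverse barrier of 64.7 kcal/mol in electronic energy at B3LYP-D3/TZVP in the gas phase (above the product as the data set optimised it on its own).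

What became of each item? On the barrier: the blind forecast of 55.0 kcal/mol for the barrier in electronic energy at B3LYP-D3/TZVP in the gas phase (above the separate reactants, each as the data set optimised it on its own) was 14.6 kcal/mol too low. On the forming bond at C8: the blind forecast of 1.95 Å for C8-O9 at the transition state was 0.18 Å too long. On the breaking bond: the forecast of 1.90 Å for N5-C8 was 0.09 Å too long, which counts as a hit. On the place of the saddle point: the blind forecast that the transition state would be central holds: this is a central transition state.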